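Four bonds have to change in `Fc1ccccc1[C@@H:3]1[CH2:8][CH:9]=[N:7]1>>Fc1ccccc1/[CH:3]=[N:7]\[CH:9]=[CH2:8]`: C8-C3, C8-C9, N7-C3 and C9-N7. The step drawn here, read from left to right, is a four-electron ring opening of a 1-azetine.

What do you have on the left? The reactant, `Fc1ccccc1[C@@H]1CC=N1`, is a four-membered ring with one carbon-nitrogen double bond in it. And on the right? The product, `C=C/N=C\c1ccccc1F`, is an open chain: an imine with a vinyl group on its nitrogen.

Now walk round the reactant atom by atom, and keep your finger on the labels. C3 is joined to N7 and to C8, and it carries one hydrogen and a fluorophenyl group. The fluorine of that group stands on the benzene ring carbon next to the one bonded to C3. C8 is a methylene group, joined to C3 and to C9. C9 carries one hydrogen and is double-bonded to N7. N7 has C9 and C3 as its two neighbours and carries nothing else.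

What has to be broken? C8-C3 breaks, and that is the one bond lost in this step. What has to be made? You look for a new connection between two atoms, and you find none: every other pair of neighbours in the reactant is still a pair of neighbours in the product. The changes there are changes of order. C8-C9 rises to a double bond. N7-C3 rises to a double bond. C9-N7 drops to a single bond.

What happens to the hydrogens? Each one stays on the carbon that carries it in the reactant, and C8 keeps its two.

And which groups stand at the reacting atoms? The fluorophenyl group stands directly on C3, which is one end of the breaking bond and also one end of N7-C3. C8, the other end of the breaking bond, bears hydrogens alone. C9 bears one hydrogen, and N7 bears no group at all. On the right, then, the chain runs from the fluorophenyl group through C3, N7 and C9 to the methylene end at C8.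

At B3LYP-D3(BJ)/def2-SVP in the gas phase: electronic energies, counted from the minimum at the reactant end of the path; a bond's progress is the share made of its change in Wiberg bond order between the path's two ends. 35.2 kcal/mol up to the saddle point, -6.0 kcal/mol from end to end of the path. The saddle point in numbers: C8-C3 2.16 Å (bond order 0.53). 47%: so far the breaking bond has come at the saddle point; over 284 steps of the class, computed alike, the median is 46%, and the middle eight tenths run from 44% to 50%: this step lies inside that span. Halved at the median of their reaction energies, -6.2 kcal/mol, these steps show a median of 45% at the saddle points of the more downhill half and of 47% in the other half: in this class the bonds have come less far at the saddle points of the more downhill steps; this step is of the less downhill half. Three classes computed alike, in the order of their median reaction energies, each with that median and with the median of how far the bonds have come at its saddle points: 46 steps of the kind a 1,3-dipolar cycloaddition of a nitrile ylide to an alkyne: -91.5 kcal/mol, 16%; 657 steps of the kind a 1,3-dipolar cycloaddition of a diazo compound to an alkene: -23.3 kcal/mol, 34%; this step's own class, 284 steps: -6.2 kcal/mol, 46%. Eight of ten or more of the steps of this step's class keep within 4 points of its median; allow for as much on a next step of the class; less far the more downhill that next step is. At the more reliable ωB97M-V/def2-TZVP the median reaction energy for the 1,3-dipolar cycloaddition of a diazo compound to an alkene would be about -31 kcal/mol in place of -23.3 kcal/mol.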